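`C[Se:3]C1OCCO1.FC(F)(F)[C:8](=[O:5])[O:6][OH:7]`

Se3 carries a methyl group and a ring carbon, and the peroxide oxygen O7 carries H7 and O6, in the reaction as drawn: `C[Se:3]C1OCCO1.FC(F)(F)[C:8](=[O:5])[O:6][OH:7]>>C[Se@:3](C1OCCO1)=[O:7].FC(F)(F)[C:8]([OH:5])=[O:6]`.

As drawn, from left to right, this step is an oxidation of a selenide to the selenoxide by a peracid.

What is the molecule that holds the selenium? It is a selenide, with two carbon neighbours on Se3. Its ring has five members, three carbons and two oxygens, and both oxygens are bonded to the carbon that carries the selenium.

What is its partner? It is a peracid with a trifluoromethyl group on C8. C8 holds O5 by a double bond and O6 by a single bond, and the chain runs on from O6 to O7 and ends at H7.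

What stands on the right of the arrow? The selenoxide carries O7 on Se3 by a double bond, and its drawing marks a configuration at Se3, a stereocentre that the selenide lacks. The second product is trifluoroacetic acid. Every species is drawn neutral, with no formal charge on any atom.

Which bonds are new, and which are gone? Se3-O7 and H7-O5 are new; O7-O6 and O7-H7 are gone. O7 passes from O6 to Se3, and H7 passes from O7 to O5.

What happens at C8? O6-C8 rises to a double bond, and C8-O5 drops to a single bond.

One set of geometries, optimised at B3LYP-D3(BJ)/def2-SVP, serves both levels; by reaction energy is meant the difference between the separate, relaxed molecules of the two sides; the comparison is of electronic energies in the gas phase. From B3LYP/def2-SVP to B3LYP-D3(BJ)/def2-SVP this step's reaction energy goes from -27.7 kcal/mol to -29.2 kcal/mol; the shift is -1.5 kcal/mol. Among the 47 steps counted for this class, the same change of level shifts the reaction energy by -1.1 kcal/mol in the median, by -1.8 kcal/mol to -0.9 kcal/mol in eight of ten; among those counted, this step lies inside that span. Given a further step of the class, its reaction energy at B3LYP/def2-SVP less 1.1 kcal/mol stands for the one at B3LYP-D3(BJ)/def2-SVP, give or take 0.7 kcal/mol, that span's farthest reach from its median; the margin is on the shift between the two levels alone, not on how accurate either level is; a margin of more than half the median (0.7 kcal/mol on 1.1 kcal/mol) leaves the sign of the shift settled in eight cases of ten and its size open between -1.8 kcal/mol and -0.9 kcal/mol: what carries over is which way, not how far. Applied to this step, the rule turns -27.7 kcal/mol into -28.8 kcal/mol (less 1.1 kcal/mol); the calculation at B3LYP-D3(BJ)/def2-SVP has -29.2 kcal/mol; the two values lie 0.4 kcal/mol apart, inside the margin; the rule aside, 1.5 kcal/mol separates the value at B3LYP/def2-SVP from the value at B3LYP-D3(BJ)/def2-SVP.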